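The dipole `[O-:4][N+:7]#[C:1]Br` is a chain of three reacting atoms: C1, which bears a bromine, the central N7 with a formal positive charge, and the terminal O4 with a formal negative charge. Its partner `[CH2:3]=[C:8](F)C=O` has a double bond between the unsubstituted methylene carbon C3 and C8, and C8 bears both a fluorine and a formyl group. In the product `O=C[C@@:8]1(F)[CH2:3][C:1](Br)=[N:7][O:4]1` the bond C1-C3 forms and the bond O4-C8 forms, so a five-membered ring closes in which C8 has four different neighbours. The bond C1-N7 drops to a double bond, and C3-C8 drops to a single bond. At the transition state the reacting atoms form a ring of five atoms, and the enal is s-cis.

From the structures alone, the forecaster reasoned that additions of this kind of dipole to an alkene with a formyl group should need little activation. It expected the fluorine on C8 and the lost conjugation of the formyl group to add something to the climb. For the reaction energy the forecaster argued that trading two pi bonds for two sigma bonds should release much energy, and it thought that the ring and the fully substituted C8 would take some of it back.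

A convention comes before any energy: unless something else is named, an energy here is an electronic energy at ωB97M-V/def2-TZVP on geometries from B3LYP-D3(BJ)/def2-SVP in the gas phase, and a barrier is counted from the separated molecules. The saddle point then stands at a barrier of 8.2 kcal/mol in electronic energy above the separated molecules at ωB97M-V/def2-TZVP//B3LYP-D3(BJ)/def2-SVP in the gas phase. On the height of the climb, the blind forecast of 11.0 kcal/mol for the barrier in electronic energy above the separated molecules at ωB97M-V/def2-TZVP//B3LYP-D3(BJ)/def2-SVP in the gas phase lies 2.8 kcal/mol over the calculated value. Across the whole step the calculation finds a reaction energy of -62.1 kcal/mol in electronic energy between the separate, relaxed molecules of the two sides at ωB97M-V/def2-TZVP//B3LYP-D3(BJ)/def2-SVP in the gas phase. The blind forecast of -40.0 kcal/mol for the reaction energy in electronic energy between the separate, relaxed molecules of the two sides at ωB97M-V/def2-TZVP//B3LYP-D3(BJ)/def2-SVP in the gas phase lies 22.1 kcal/mol over the calculated value.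

The same saddle point carries other numbers as soon as the starting point of the count is moved. The two partners form a complex on their way to each other, and from that minimum the climb comes out as a barrier of 13.1 kcal/mol in electronic energy above the complex of the two partners at ωB97M-V/def2-TZVP//B3LYP-D3(BJ)/def2-SVP in the gas phase. At the level of the geometries, counted from the complex of the two partners the barrier in electronic energy at B3LYP-D3(BJ)/def2-SVP in the gas phase is 6.1 kcal/mol higher than counted from the separated molecules. One caution: in a basis of this size each partner borrows the other's basis functions once the two are close, which lowers the complex and the transition state by a few kcal/mol against the separated molecules (basis-set superposition).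

The level of theory is the second setting, with the geometries kept as they are. Set side by side, on the geometries optimised at B3LYP-D3(BJ)/def2-SVP, the saddle point's and those of the minima on both sides, the barrier in electronic energy above the separated molecules in the gas phase comes to 2.7 kcal/mol at B3LYP-D3(BJ)/def2-SVP, 0.7 kcal/mol at B3LYP-D3(BJ)/6-31G(d), 6.6 kcal/mol at M06-2X/6-31G(d), 7.5 kcal/mol at ωB97X-D/def2-SVP and 8.2 kcal/mol at ωB97M-V/def2-TZVP. Against the geometries' own level each shift can be quoted by itself. With the other double-zeta basis, going from B3LYP-D3(BJ)/def2-SVP to B3LYP-D3(BJ)/6-31G(d)//B3LYP-D3(BJ)/def2-SVP, in electronic energy in the gas phase, lowers the barrier, counted from the separated molecules, by 2.1 kcal/mol. A change of functional gives two further shifts: going from B3LYP-D3(BJ)/def2-SVP to M06-2X/6-31G(d)//B3LYP-D3(BJ)/def2-SVP, in electronic energy in the gas phase, raises the barrier, counted from the separated molecules, by 3.9 kcal/mol, and going from B3LYP-D3(BJ)/def2-SVP to ωB97X-D/def2-SVP//B3LYP-D3(BJ)/def2-SVP, in electronic energy in the gas phase, raises the barrier, counted from the separated molecules, by 4.7 kcal/mol.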